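What does the step `[CH:2]#[N+:3][NH-:9].Fc1cccc(C[C:7]#[CH:8])c1>>Fc1cccc(C[c:7]2[cH:2][n:3][nH:9][cH:8]2)c1` make and break, and what does its computed barrier say for a next step of its class?

The drawing breaks no bond outright; the bonds to make are C2-C7 and N9-C8. As drawn, from left to right, this step is a 1,3-dipolar cycloaddition of a nitrile imine to an alkyne. The dipole `[CH:2]#[N+:3][NH-:9]` is a chain of three atoms: C2 carries one hydrogen and a triple bond to N3, which bears the formal positive charge, and N3 is singly bonded to N9, which bears the formal negative charge and one hydrogen. The alkyne `[CH:8]#[C:7]Cc1cccc(F)c1` has the triple bond C7-C8: C8 is the terminal carbon with one hydrogen, and C7 carries a methylene group that links it to a benzene ring with fluorine meta to that link. C2-C7 joins the carbon end of the dipole to the substituted alkyne carbon, and N9-C8 joins the nitrogen end to the terminal carbon. The product `Fc1cccc(C[c:7]2[cH:2][n:3][nH:9][cH:8]2)c1` holds a new five-membered ring, a pyrazole of C2, N3, N9, C8 and C7, with the formal charges gone and the former triple bonds C2-N3 and C7-C8 now ring bonds. C2, C8 and N9 each bear one hydrogen, and C7 bears the methylene group.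

On geometries from B3LYP-D3(BJ)/def2-SVP throughout: electronic energies in the gas phase, with barriers from the complex of the two partners. Between B3LYP/def2-SVP and B3LYP-D3(BJ)/def2-SVP this step's barrier moves by -1.6 kcal/mol: from 13.4 kcal/mol to 11.8 kcal/mol. In its class, 121 steps computed alike, the same change comes to -1.9 kcal/mol in the median and to between -2.8 kcal/mol and 0.0 kcal/mol in eight of ten: this step lies inside that span. The B3LYP-D3(BJ)/def2-SVP barrier of a next step computed alike is estimated from its B3LYP/def2-SVP barrier by adding the class's median, and 1.9 kcal/mol is the allowance: eight of ten or more of the counted steps lay inside. This step's own barriers, 13.4 kcal/mol at B3LYP/def2-SVP and 11.8 kcal/mol at B3LYP-D3(BJ)/def2-SVP, differ by 1.6 kcal/mol; adding the median gives 11.5 kcal/mol and leaves 0.3 kcal/mol: within the allowance. The 121 steps counted include this step.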